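The forecaster could see the structures of the step, the bonds that change, the level and the medium, and it could see no number from any calculation. Drawn with labels on the reacting atoms, the step is `CC(C)[C@@H]1[C@@H]([N+](=O)[O-])[C@H:3]2[CH:4]=[CH:7][C@@H:6]1[N:5]=[N:1]2>>CC(C)[C@@H]1[C@@H]([N+](=O)[O-])[CH:3]=[CH:4][CH:7]=[CH:6]1.[N:5]#[N:1]`.

As drawn, from left to right, this step is a retro-Diels-Alder loss of dinitrogen from the bicyclic adduct of an azine and an alkene.

What can be read off that drawing? The reactant has two nitrogens, N1 and N5, joined by a double bond. N1 is bonded to C3 and N5 to C6. C3 and C6 are also linked through C4 and C7, which share a double bond, and through the two saturated carbons that carry the nitro and isopropyl groups. The nitro-bearing carbon is bonded to C3, and the isopropyl-bearing carbon to C6. Two bonds break, C6-N5 and N1-C3. Then C3-C4 and C6-C7 rise to double bonds, C4-C7 drops to a single bond, and the two nitrogens leave as `N#N`. The carbon framework ends as the six-membered ring of `CC(C)[C@H]1C=CC=C[C@@H]1[N+](=O)[O-]`.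

What might one make of this from the structures alone? The forecaster reasoned that the step should release a great deal of free energy, with a nitrogen triple bond and a conjugated diene to gain and two molecules to come out of one. It reasoned that so strong a pull should give a transition state resembling the reactant. From that the forecaster concluded that the transition state should be early. The two carbon-nitrogen bonds should then be stretched only in part. The forecaster expected the two bonds to reach nearly equal lengths at the transition state. The forecaster thought the bond next to the nitro-bearing carbon might be a touch longer. The forecaster judged that the loss of nitrogen should have a low intrinsic barrier, and it reasoned that entropy should help the free energy further.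

How does the path run? The path runs in one stage. Its saddle point has a single imaginary frequency of 489i cm-1. C6-N5 makes up 49% of the stretching of the two breaking bonds in the imaginary mode, and N1-C3 makes up 51% of the stretching of the two breaking bonds in the imaginary mode.

How long is each breaking bond at that saddle point? For the bond at C6 the calculation has C6-N5 measuring 1.52 Å at the reactant end of the path and C6-N5 measuring 1.77 Å at the transition state. The forecast of 2.05 Å for C6-N5 came out 0.28 Å too long.

The bond at C3 comes next, with N1-C3 measuring 1.53 Å at the reactant end of the path and N1-C3 measuring 1.86 Å at the transition state. The forecast of 2.08 Å for N1-C3 came out 0.22 Å too long. N1-C3 at the transition state, 1.86 Å, is longer than C6-N5, 1.77 Å.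

How far has the bonding changed by then? By bond order is meant the Wiberg bond order in the IAO basis, by charge the IAO charge, at B3LYP-D3(BJ)/def2-SVP. The two breaking bonds carry a bond order of 0.63 for C6-N5 at the transition state and a bond order of 0.57 for N1-C3. Around the ring the computed structure has a bond order of 1.22 for C6-C7, a bond order of 1.25 for C3-C4 and a bond order of 1.61 for C4-C7. Between the two nitrogens stands a bond order of 2.31 for N5-N1. C6-N5 stands at 32% of its change in bond order, and N1-C3 stands at 37% of its change in bond order. The two breaking bonds have made 35% of their change in bond order on average. The blind forecast that the transition state would be early holds: the saddle point is early.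

What happens to the charges on the four atoms of the breaking bonds? The carbon at one end has C6 with a charge of -0.06 e at the reactant end of the path and C6 with a charge of -0.06 e at the transition state. Its nitrogen partner has N5 with a charge of -0.09 e at the reactant end of the path and N5 with a charge of -0.07 e at the transition state. At the other end the nitrogen has N1 with a charge of -0.10 e at the reactant end of the path and N1 with a charge of -0.08 e at the transition state. Its carbon partner has C3 with a charge of -0.06 e at the reactant end of the path and C3 with a charge of -0.09 e at the transition state.

That leaves the energies. The level is PBE0-D3(BJ)/def2-TZVP//B3LYP-D3(BJ)/def2-SVP in the gas phase and the energies are given in free energy (harmonic, 1 atm), unless something else is named; a barrier is counted from the minimum at the reactant end of the path. The step as a whole comes with a reaction energy of -38.5 kcal/mol in free energy (harmonic, 1 atm) between the minima at the two ends of the path at PBE0-D3(BJ)/def2-TZVP//B3LYP-D3(BJ)/def2-SVP in the gas phase.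

How high is the climb to the saddle point? The calculation gives a barrier of 6.9 kcal/mol in free energy (harmonic, 1 atm) above the minimum at the reactant end of the path at PBE0-D3(BJ)/def2-TZVP//B3LYP-D3(BJ)/def2-SVP in the gas phase. The blind forecast of 18.0 kcal/mol for the barrier in free energy (harmonic, 1 atm) above the minimum at the reactant end of the path at PBE0-D3(BJ)/def2-TZVP//B3LYP-D3(BJ)/def2-SVP in the gas phase came out 11.1 kcal/mol too high. For steps of this kind the more reliable ωB97M-V/def2-TZVP puts the reaction energy about 7 kcal/mol lower than PBE0-D3(BJ)/def2-TZVP does, which would make it about -46 kcal/mol in free energy for this step.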